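`C[C:3](C#N)=[N+:9]=[N-:1].N#C[C:4]#[CH:5]>>C[C@@:3]1(C#N)[N:9]=[N:1][C:4](C#N)=[CH:5]1`

`C[C:3](C#N)=[N+:9]=[N-:1].Cl[C:4]#[CH:5]>>C[C@@:3]1(C#N)[N:9]=[N:1][C:4](Cl)=[CH:5]1`

Each of the two reactions drawn here, read from left to right, is a 1,3-dipolar cycloaddition of a diazo compound to an alkyne.

The cyano member and the chloro member start from the same diazo compound, a chain of C3, N9 and N1 with a formal positive charge on N9 and a formal negative charge on N1; C3 also carries a methyl group and a cyano group. Its partner in each case is an alkyne, with C4 triple-bonded to C5 and a hydrogen on C5. In both members two bonds form, C3-C5 and N1-C4, and no bond is drawn as breaking. C3-N9 drops to a single bond, and C5-C4 drops to a double bond. The one group that is changed sits on C4: a cyano group in the cyano member, a chloro group in the chloro member. C4 is an atom that takes up a new bond, and the changed group is attached directly to it. The cyano group on C3 is present in both members and is not the varied one. Each product is a ring of five atoms, C3, N9, N1, C4 and C5, with double bonds N9-N1 and C4-C5. In it, C3 is a saturated ring carbon bearing the methyl and cyano groups, C4 bears the changed group, and C5 bears the hydrogen.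

The energies in both media rest on the geometries optimised in the gas phase; which barrier is the lower is said only for gaps over 1.0 kcal/mol; a barrier means, for both members, the height above the separated molecules; the kind of energy and the level stay the same throughout: electronic energy, at B3LYP-D3(BJ)/def2-SVP.

The cyano member comes to a barrier of 11.4 kcal/mol in the gas phase, the chloro member to one of 14.3 kcal/mol; the cyano member's is the lower by 2.9 kcal/mol.

In a conductor-like polarizable continuum model of acetonitrile the barrier is 10.9 kcal/mol for the cyano member and 15.8 kcal/mol for the chloro member; between the two lies a gap of 4.9 kcal/mol, the cyano member being the lower.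

The barriers move by -0.5 kcal/mol for the cyano member and by +1.5 kcal/mol for the chloro member between the gas phase and the conductor-like model of acetonitrile; the gap, the chloro member's barrier less the cyano member's, goes from +2.9 kcal/mol to +4.9 kcal/mol: a move of 2.0 kcal/mol.

With 326 pairs of 312 reactions of this class counted, the sizes of the moves have these medians: 1.5 kcal/mol for a barrier, 0.6 kcal/mol for a gap; for eight of ten gaps the move is 1.4 kcal/mol or less; among the 225 pairs with a called gap in the gas phase the order is the same in the conductor-like model of acetonitrile for 203, the other way round for 1 and too close to call for 21; this pair is one of those counted.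

As for a further pair of this class, the gap in the conductor-like model of acetonitrile is usually found within 1.4 kcal/mol of the gap in the gas phase; against a gap's 0.6 kcal/mol, a barrier's own median move is 1.5 kcal/mol: twice as much or more; none of these numbers says how accurate the continuum model is.

Worked on this pair: a move of 2.0 kcal/mol, beyond the allowance of 1.4 kcal/mol; the order of the two holds, with the cyano member the lower in the gas phase as in the conductor-like model of acetonitrile.

How often such an estimate holds was counted on some computed cases of the class; for further cases it may hold less often.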